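Take the step as drawn: `CCOC(=O)[C:5]1=[C:7](C)[N:8](C)[C:1](=[O:10])[C:2]1=[O:6]>>CCOC(=O)[C:5](/[C:7](C)=[N:8]/C)=[C:2]=[O:6].[C-:1]#[O+:10]`. The reactant is a five-membered ring. C5 carries the ester group, C7 a methyl group and N8 another methyl group, while C1 and C2 are adjacent carbonyl carbons, with O10 on C1 and O6 on C2. N8-C1 and C1-C2 break, so C1 leaves with O10 as carbon monoxide, with C1-O10 rising to a triple bond. In the other fragment, N8-C7 rises to a double bond, C2-C5 rises to a double bond, and C5-C7 drops to a single bond.

As drawn, from left to right, this step is a loss of carbon monoxide from a pyrrole-2,3-dione to an imidoylketene.

A sceptic has to ask what is being quoted before trusting any single figure for this change. How high is the saddle point between these structures? Which kind of energy does that height refer to? What does each further term do to it, and does the standard state touch it?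

Unless something else is named, an energy here is an electronic energy at ωB97M-V/def2-TZVP on geometries from B3LYP-D3(BJ)/def2-SVP in the gas phase, and a barrier is counted from the reactant at its lowest located minimum. On that convention the calculation gives a 45.1 kcal/mol barrier in electronic energy above the reactant at its lowest located minimum at ωB97M-V/def2-TZVP//B3LYP-D3(BJ)/def2-SVP in the gas phase.

Is that bare figure the height that a vibrating molecule has to climb? Zero-point energy is the vibrational energy that a molecule keeps even in its lowest state. With this term included, the step has a 41.8 kcal/mol barrier in electronic energy with zero-point energy above the reactant at its lowest located minimum at ωB97M-V/def2-TZVP//B3LYP-D3(BJ)/def2-SVP in the gas phase. Seen as a shift, going from electronic energy to electronic energy with zero-point energy at B3LYP-D3(BJ)/def2-SVP in the gas phase lowers the barrier, counted from the reactant at its lowest located minimum, by 3.3 kcal/mol.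

And what of enthalpy? Here the step shows a 42.5 kcal/mol barrier in enthalpy above the reactant at its lowest located minimum at ωB97M-V/def2-TZVP//B3LYP-D3(BJ)/def2-SVP in the gas phase.

What remains once free energy is taken? The harmonic treatment yields a 40.4 kcal/mol barrier in free energy (harmonic, 1 atm) above the reactant at its lowest located minimum at ωB97M-V/def2-TZVP//B3LYP-D3(BJ)/def2-SVP in the gas phase. Counted as a shift, going from electronic energy to free energy (harmonic, 1 atm) at B3LYP-D3(BJ)/def2-SVP in the gas phase lowers the barrier, counted from the reactant at its lowest located minimum, by 4.8 kcal/mol.

What does a different treatment of the low modes do? Grimme's treatment leaves the step with a 41.0 kcal/mol barrier in free energy (low modes after Grimme, 1 atm) above the reactant at its lowest located minimum at ωB97M-V/def2-TZVP//B3LYP-D3(BJ)/def2-SVP in the gas phase. Going from electronic energy to free energy (low modes after Grimme, 1 atm) at B3LYP-D3(BJ)/def2-SVP in the gas phase lowers the barrier, counted from the reactant at its lowest located minimum, by 4.2 kcal/mol.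

One setting remains: does the standard state matter? The harmonic route now arrives at a 40.4 kcal/mol barrier in free energy (harmonic, 1 M) above the reactant at its lowest located minimum at ωB97M-V/def2-TZVP//B3LYP-D3(BJ)/def2-SVP in the gas phase. The Grimme route arrives at a 41.0 kcal/mol barrier in free energy (low modes after Grimme, 1 M) above the reactant at its lowest located minimum at ωB97M-V/def2-TZVP//B3LYP-D3(BJ)/def2-SVP in the gas phase.

That settles the climb, and one question is left: where does the step lead?

The calculation returns a reaction energy of 37.8 kcal/mol in electronic energy between the minima at the two ends of the path at B3LYP-D3(BJ)/def2-SVP in the gas phase.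

The step has a reaction energy of 29.1 kcal/mol in electronic energy between the minima at the two ends of the path at ωB97M-V/def2-TZVP//B3LYP-D3(BJ)/def2-SVP in the gas phase.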